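`C[C:5]1=[CH:9][CH:2]=[CH:1]C1.N#C[C:6]#[C:3]C#N`

The bonds to make and break all run among C1, C2, C3, C5, C6 and C9: `C[C:5]1=[CH:9][CH:2]=[CH:1]C1.N#C[C:6]#[C:3]C#N>>C[C@@:5]12C[C@@H:1]([CH:2]=[CH:9]1)[C:3](C#N)=[C:6]2C#N`. The step drawn here, read from left to right, is a Diels-Alder reaction with an alkyne as the dienophile.

The diene is a methylcyclopentadiene, `C[C:5]1=[CH:9][CH:2]=[CH:1]C1`, a five-membered carbon ring. Going round it: C5 carries the methyl group and is double-bonded to C9, C9 is singly bonded to C2, C2 is double-bonded to C1, and a ring methylene closes the loop between C1 and C5. C9, C2 and C1 each carry one hydrogen. The two diene ends are unlike as drawn: C5 has a methyl group and no hydrogen, while C1 has a hydrogen. The alkyne is dicyanoacetylene, `N#C[C:6]#[C:3]C#N`: C6 and C3 are joined by the triple bond, and each bears one cyano group and nothing else.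

Two bonds form, C5-C6 and C1-C3, each joining the diene to the alkyne. No bond breaks outright; four bonds change order instead. C5-C9 drops to a single bond, and so does C2-C1. C9-C2 rises to a double bond. C6-C3, the triple bond, drops to a double bond. No bond within the cyano groups, the methyl group or the ring methylene changes.

The product, `C[C@:5]12[CH:9]=[CH:2][C@H:1](C1)[C:3](C#N)=[C:6]2C#N`, is a bicyclic diene in which the old ring methylene bridges C5 and C1. C5 is now a quaternary bridgehead bearing the methyl group, C1 a bridgehead bearing its hydrogen, and C6 and C3 are the carbons of a new alkene, each with its cyano group.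

Counted from the separated molecules: electronic energies, gas phase, geometries from B3LYP-D3(BJ)/def2-SVP throughout. This step's barrier reads 4.4 kcal/mol at B3LYP-D3(BJ)/def2-SVP and 8.3 kcal/mol at ωB97M-V/def2-TZVP, a move by +3.9 kcal/mol. Among the 78 steps of its class computed alike the median move is +5.5 kcal/mol; between +3.9 kcal/mol and +7.8 kcal/mol lie eight of ten: this step lies at the lower edge of that span. In eight of ten or more of these steps the class's median, added to the barrier at B3LYP-D3(BJ)/def2-SVP, gave the barrier at ωB97M-V/def2-TZVP to within 2.3 kcal/mol: on a next step of the class computed alike allow for that much. For this step the sum is 9.9 kcal/mol and the barrier at ωB97M-V/def2-TZVP 8.3 kcal/mol: 1.6 kcal/mol apart, within the allowance; without the median added the miss is 3.9 kcal/mol; this step is itself among the 78 steps counted.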